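`[H]/[N:5]=[CH:2]/C.N=[C:9]=[CH:3][CH3:7]`

C7-H7 has to break, and C2-C9 and N5-H7 have to form, in the reaction `[H]/[N:5]=[CH:2]/C.N=[C:9]=[CH:3][CH3:7]>>[H]/N=[C:9](/[CH:3]=[CH2:7])[CH:2](C)[NH2:5]`. The steps classed with this one are steps that start from two molecules, taken from a public data set and computed anew; they share one pattern of bonds with it: a carbon-carbon bond forms, a hydrogen-nitrogen bond forms, a carbon-hydrogen bond breaks, a carbon-carbon single bond becomes a double bond, a carbon-carbon double bond becomes a single bond and a carbon-nitrogen double bond becomes a single bond. In the steps of one class the same bonds change and the same ones share an atom; the members have at most 10 non-hydrogen atoms.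

One molecule is an imine. Its nitrogen N5 carries one hydrogen and is double-bonded to C2, and C2 carries one hydrogen and a methyl group. The other molecule is a ketenimine. Its central carbon C9 has two double bonds, one to C3 and one to a nitrogen that carries one hydrogen. C3 carries one hydrogen and the methyl carbon C7, and H7 is one of the three hydrogens on C7. Both molecules are neutral and open-chained as drawn. The imine carbon C2 bonds to the central carbon C9 of the ketenimine. H7 is lost from C7 and bonded to the imine nitrogen N5. C2-N5 drops to a single bond. C9-C3 drops to a single bond. C3-C7 rises to a double bond. At the saddle point the reacting atoms N5, C2, C9, C3, C7 and H7 form a ring of six atoms. New in the product are a vinyl group on C9, made of C3 and C7, and an amino group on C2, in which N5 bears two hydrogens. C2 now bears a hydrogen, a methyl group, N5 and C9.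

The two barriers told here count from the separated molecules; in this class two molecules meet at the saddle point; all at B3LYP-D3(BJ)/def2-SVP, geometries and harmonic frequencies too, as ideal gases at 298.15 K and 1 atm each. A Gibbs free energy of activation adds to the electronic barrier the changes in zero-point energy, thermal enthalpy and, times minus the temperature, entropy. This step's barrier goes from 29.1 kcal/mol in electronic energy to 40.8 kcal/mol in free energy: by +11.7 kcal/mol. By itself the entropy term is +13.5 kcal/mol: two molecules that moved freely are one unit at the saddle point, and that motion is now vibration. Counted over 34 of the class's steps, the correction has a median of +11.7 kcal/mol; the middle four fifths reach from +10.7 kcal/mol to +12.2 kcal/mol; the step told here lies inside that range. For a further step of the class: its electronic barrier plus 11.7 kcal/mol, margin 1.0 kcal/mol: enough in at least four of five counted steps. Here: 40.8 kcal/mol by the sum, 40.8 kcal/mol by the calculation: 0.0 kcal/mol apart, inside the margin. With the geometries unchanged, a better level, ωB97M-V/def2-TZVP, gives this step an electronic barrier of 39.4 kcal/mol.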